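Notes to self, reading the drawing first. In `C=CC[N+:4](=[CH2:3])[O-:1]` the nitrogen N4 carries three things: an allyl group, the oxygen O1, and a double bond to the methylene carbon C3. N4 has the formal plus charge and O1 the formal minus. In `COC[C:2](C)=[CH2:6]` the double bond joins a bare methylene end, C6, to C2, and C2 carries a methyl group and a methoxymethyl group, with no hydrogen on it. The oxygen of the methoxymethyl group and the double bond of the allyl group are not among the labelled atoms. The step as drawn: `C=CC[N+:4](=[CH2:3])[O-:1].COC[C:2](C)=[CH2:6]>>C=CC[N:4]1[CH2:3][CH2:6][C@@:2](C)(COC)[O:1]1`.

As drawn, from left to right, this step is a 1,3-dipolar cycloaddition of a nitrone to an alkene.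

Two bonds form, C3-C6 and O1-C2, so the methylene end of the alkene goes to the carbon of the nitrone and the substituted end goes to its oxygen. In the same step C3-N4 drops to a single bond and C6-C2 drops to a single bond. The formal charges on N4 and O1 are gone in the product `C=CC[N:4]1[CH2:3][CH2:6][C@@:2](C)(COC)[O:1]1`, which holds a five-membered ring of N4, C3, C6, C2 and O1, with the allyl group on N4 and both the methyl and the methoxymethyl group on C2.

Conventions before any numbers: what follows is electronic energy at B3LYP-D3(BJ)/def2-SVP in the gas phase, with each barrier counted from the complex of the two partners, wherever nothing else is named. Also, by bond order is meant the Wiberg bond order in the IAO basis, by charge the IAO charge. In the calculation, the path runs in one stage. At the transition state the reacting atoms form a ring of five atoms, exo with the methyl group as the reference.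

Where does the transition state lie? The transition state lies at 49% of the stretch of the path in which the bonds change. How far have the bond changes come there? Judged by how far the bond changes have come at the transition state, 36% on average (under 40% early, over 60% late), the transition state is early; the per cent of the stretch says where it lies on the way, which is another measure. What are the distances C3-C6 and O1-C2 at that point, and how high is the energy? Once 49% of the stretch of the path in which the bonds change lies behind, the electronic energy at B3LYP-D3(BJ)/def2-SVP in the gas phase has come to 12.9 kcal/mol above the complex of the two partners; C3-C6 measures 2.17 Å (bond order 0.40), O1-C2 measures 2.19 Å (0.28).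

How high is the barrier? The calculation gives a barrier of 12.9 kcal/mol at B3LYP-D3(BJ)/def2-SVP in the gas phase, in electronic energy, above the complex of the two partners. Beside it stands a barrier of 16.2 kcal/mol at ωB97M-V/def2-TZVP//B3LYP-D3(BJ)/def2-SVP in the gas phase, in electronic energy, above the complex of the two partners.

And on the other side of the transition state, what do C3-C6 and O1-C2 measure? Once 98% of the stretch of the path in which the bonds change lies behind, the electronic energy at B3LYP-D3(BJ)/def2-SVP in the gas phase has come to 17.3 kcal/mol below the complex of the two partners; C3-C6 measures 1.57 Å (bond order 0.97), O1-C2 measures 1.63 Å (0.81).

At 98% of that stretch the path is not yet at its end: the energy there lies 7.6 kcal/mol above the minimum at the product end of the path. The step comes out with a -24.9 kcal/mol reaction energy at B3LYP-D3(BJ)/def2-SVP in the gas phase, in electronic energy, between the minima at the two ends of the path.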